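`C[N-:4][N+:5]#[C:7]C(F)(F)F.COC[CH:3]=[CH2:1]`

What actually happens, bond by bond, when these two molecules close a ring?

Begin with the groups, which you can read straight off the drawing. C7 carries the trifluoromethyl group, N4 carries a methyl group, and N5 stands between them. In the other molecule, C3 carries a methoxymethyl group and C1 is a methylene end, joined to C3 by the double bond. Partner A is `C[N-:4][N+:5]#[C:7]C(F)(F)F`, which bears N4, N5 and C7, and partner B is `[CH2:1]=[CH:3]COC`, which bears C1 and C3.

As drawn, from left to right, this step is a 1,3-dipolar cycloaddition of a nitrile imine to an alkene.

Now ask what the drawing demands. Two new bonds form, C7-C1 and N4-C3, and these close a five-membered ring. C1-C3 drops to a single bond, and C7-N5 goes from triple to double as drawn.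

Before any numbers, consider what a forecaster made of these structures. The forecaster reasoned that the trifluoromethyl group would pull electron density from C7 and make it the electrophilic end of the dipole. It expected the electron-rich terminal carbon C1 to reach for C7 first. N4 should be the less electrophilic end of the dipole. The methoxymethyl substituent on C3 should slow that contact with a mild inductive pull. The forecaster concluded that C7-C1 would be further along than N4-C3 at the transition state. It pictured C7-C1 as the shorter of the two contacts there. For the barrier, the forecaster reasoned from a reactive dipole and from a frontier-orbital gap that the trifluoromethyl group should narrow.

Now go to the top of the path, where the reacting atoms form a ring of five atoms. How long are the two contacts there? The optimised structure has lengths of 2.28 Å for C7-C1 and 2.57 Å for N4-C3 at the transition state. Beside them stand a C7-C1 distance of 1.51 Å at the product end of the path and an N4-C3 distance of 1.48 Å. For the carbon-carbon contact, the blind forecast of 2.20 Å for C7-C1 at the transition state was 0.08 Å too short, which counts as a hit. The forecast of 2.50 Å for N4-C3 was 0.07 Å too short, which counts as a hit.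

Distances are one measure, and electrons shared are another. To read the second measure, note that charges are IAO charges and bond orders are Wiberg bond orders in the IAO basis, at B3LYP-D3(BJ)/def2-SVP. C7-C1 has covered 25% of the way to its product bond order at the transition state, and N4-C3 has covered 17% of the way to its product bond order. The blind forecast that C7-C1 would be further along than N4-C3 at the transition state has the numbers leaning in its favour: they put C7-C1 ahead, though not by enough on every measure for a firm call. The three remaining bonds show a C7-N5 bond order of 1.97 at the transition state, a C1-C3 bond order of 1.71 and an N4-N5 bond order of 1.56. Where does that place the saddle point between the two ends? This is an early transition state. The path has a single stage, and the computed structure has a synchronicity of 0.82 at the transition state.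

Which partner gives electrons on the way up? The calculation finds a net charge of -0.02 e on partner A at the transition state and a net charge of 0.02 e on partner B at the transition state.

That leaves the energy, and here the ground rules matter: the level is ωB97X-D/def2-TZVP//B3LYP-D3(BJ)/def2-SVP in the gas phase and the energies are given in electronic energy with zero-point energy, unless something else is named; a barrier is counted from the complex of the two partners. The climb comes out as an 11.2 kcal/mol barrier in electronic energy with zero-point energy above the complex of the two partners at ωB97X-D/def2-TZVP//B3LYP-D3(BJ)/def2-SVP in the gas phase. The blind forecast of 13.0 kcal/mol for the barrier in electronic energy with zero-point energy above the complex of the two partners at ωB97X-D/def2-TZVP//B3LYP-D3(BJ)/def2-SVP in the gas phase was 1.8 kcal/mol too high, which counts as a hit. Where does the step end? It ends at a reaction energy of -64.9 kcal/mol in electronic energy with zero-point energy between the minima at the two ends of the path at ωB97X-D/def2-TZVP//B3LYP-D3(BJ)/def2-SVP in the gas phase.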